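The forecaster pictured a closed loop as soon as it saw the two molecules side by side. One is the cyclopropanol `[OH:2][CH:9]1C[CH2:8]1`, the other the aldehyde `[H]/N=C\[CH:5]=[O:1]`, which carries an imine group next to its carbonyl group. The product is the open chain `[H]/N=C\[CH:5]([OH:1])[CH2:8]C[CH:9]=[O:2]`. Reading the drawn structures, four bonds must change hands. C8-C5 forms, joining a methylene carbon of the small ring to the aldehyde carbon. H2-O1 forms, putting the hydroxyl hydrogen on the aldehyde oxygen. C9-C8 breaks, which opens the three-membered ring. O2-H2 breaks, and what was the alcohol carbon ends up as a new aldehyde, with C9-O2 rising to a double bond while C5-O1 drops to a single bond. The six reacting atoms can be traced around one ring.

The forecaster reasoned that the electrons would run round this loop as in an ene reaction, with the ring bond expected to play the part of the usual double bond. It thought that nothing ionic should be needed. On the side of an easy reaction, the forecaster argued that the opening of the small ring would release stored energy. It also reasoned that the carbonyl carbon next to the imine should be ready to accept the incoming carbon, and that the oxygen should be basic enough to take the hydrogen. Against this, the forecaster judged that breaking a single bond would cost something a double bond does not. It expected a further price for lining up ring bond, hydroxyl hydrogen and carbonyl group in one loop. From these opposing points the forecaster concluded that the barrier should lie under that of an unactivated ene process, yet that it would stay clear of being small.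

On the look of the saddle point, the forecaster reasoned that the opened ring and the new carbonyl group would make the step run clearly toward product. It therefore expected a transition state on the reactant side. The new carbon-carbon bond should then still be long, and the ring bond should be stretched only partway.

Now to what the calculation gives. To fix names, partner A is `[OH:2][CH:9]1C[CH2:8]1`, which bears O2, H2, C8 and C9, and partner B is `[H]/N=C\[CH:5]=[O:1]`, which bears O1 and C5. The reacting atoms do form a ring of six at the saddle point, and along the path the bonds change in one stage. The calculation finds lengths of 2.23 Å for C8-C5 and 1.19 Å for H2-O1 and 1.91 Å for C9-C8 and 1.19 Å for O2-H2 at the transition state. For reference, the ring bond starts with C9-C8 at 1.51 Å at the reactant end of the path, and the new bond ends with C8-C5 at 1.55 Å at the product end of the path. The hydrogen H2 can be placed from these numbers between its two oxygens.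

How far has each bond come? A word on terms: by bond order is meant the Wiberg bond order in the IAO basis, by charge the IAO charge, at B3LYP-D3(BJ)/def2-SVP. According to the calculation, C8-C5 has made 41% of its change in bond order at the transition state, and C9-C8 has made 53% of its change in bond order. For the remaining comparison, at the transition state, H2-O1, C9-C8 and O2-H2 are about equally far along. Over the whole set, on average the four forming and breaking bonds stand at 49% of their change in bond order at the transition state. The calculation also shows electrons moving between the two molecules: partner A has given up 0.20 e of charge at the transition state.

The vibration that carries the system over the top appears as a single imaginary frequency of 1068i cm-1. Within that motion, of the stretching of the four forming and breaking bonds in the imaginary mode, H2-O1 makes up 49%, and of the stretching of the four forming and breaking bonds in the imaginary mode, O2-H2 makes up 48%.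

That leaves the height of the climb. On conventions: barriers are counted from the separated molecules; unless something else is named they are given in electronic energy, in the gas phase, at M06-2X/def2-TZVP//B3LYP-D3(BJ)/def2-SVP. The calculation gives a 26.9 kcal/mol barrier in electronic energy above the separated molecules at M06-2X/def2-TZVP//B3LYP-D3(BJ)/def2-SVP in the gas phase. A second functional on the same geometry gives a 27.7 kcal/mol barrier in electronic energy above the separated molecules at ωB97M-V/def2-TZVP//B3LYP-D3(BJ)/def2-SVP in the gas phase. Where the cost arises can be seen by splitting the climb into parts, for which the calculation finds that the 51.7 kcal/mol of electronic energy to distort partner A, the 11.7 kcal/mol of electronic energy to distort partner B and the electronic interaction energy of -43.5 kcal/mol between them add up to the barrier of 19.9 kcal/mol in electronic energy above the separated molecules at B3LYP-D3(BJ)/def2-SVP in the gas phase.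

The verdicts follow item by item. On the new carbon-carbon bond: the blind forecast of 2.20 Å for C8-C5 at the transition state came out 0.03 Å too short, which counts as a hit. On the opening ring bond: the forecast of 1.95 Å for C9-C8 came out 0.04 Å too long, which counts as a hit. On the barrier: the blind forecast of 27.0 kcal/mol for the barrier in electronic energy above the separated molecules at M06-2X/def2-TZVP//B3LYP-D3(BJ)/def2-SVP in the gas phase came out 0.1 kcal/mol too high, which counts as a hit. On the position of the saddle point along the path: the blind forecast that the transition state would be early does not hold: the transition state is central.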